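`C[N+:5]([B-:8](F)(F)[CH2:2][C:7](c1ccncc1)=[CH2:9])=[CH2:3]`

The bonds to be made and broken are C9-C3 and C2-B8, in this reaction as drawn: `C[N+:5]([B-:8](F)(F)[CH2:2][C:7](c1ccncc1)=[CH2:9])=[CH2:3]>>C[N:5]([B:8](F)F)[CH2:3][CH2:9][C:7](c1ccncc1)=[CH2:2]`. The step drawn here, read from left to right, is a transfer of the allyl group from boron to the imine carbon within the adduct of an allylborane with an imine, over a ring of six, giving an aminoborane.

In the reactant `[CH2:9]=[C:7]([CH2:2][B-:8](F)(F)[N+:5](=[CH2:3])C)c1ccncc1`, the boron atom B8 carries two fluorines and has two further bonds, one to N5 and one to the methylene carbon C2. B8 bears a formal negative charge. N5 bears a formal positive charge; it holds a methyl group, B8 and a double bond to the methylene end C3, and that double bond is the imine. C2 is joined to C7. C7 carries a double bond to the methylene end C9 and a six-membered pyridine ring, bound through the ring carbon opposite the ring nitrogen. The allyl group on boron is the chain C2, C7, C9.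

In the step, C9-C3 forms and joins the far end of that chain to the imine carbon, while C2-B8 breaks. N5-C3 drops to a single bond, C9-C7 drops to a single bond, and C7-C2 rises to a double bond. At the saddle point the reacting atoms form a ring of six, in a boat shape. The product `[CH2:2]=[C:7]([CH2:9][CH2:3][N:5](C)[B:8](F)F)c1ccncc1` has C3 and C9 as linked methylene carbons in a new chain from N5 to C7, and C2 is now the methylene end of the alkene. B8 now bears two fluorines and N5, and both B8 and N5 are neutral.

On geometries from B3LYP-D3(BJ)/def2-SVP throughout: electronic energies in the gas phase, with barriers from the reactant at its lowest located minimum. The barrier of this step: 13.1 kcal/mol at B3LYP-D3(BJ)/def2-SVP; 14.5 kcal/mol at B3LYP-D3(BJ)/def2-TZVP; the move, +1.4 kcal/mol. In its class 192 steps are computed alike, median move +1.4 kcal/mol; eight of ten are found in the span from +1.0 kcal/mol to +1.9 kcal/mol: this step lies inside that span. An estimate for a next step of the class computed alike: its barrier at B3LYP-D3(BJ)/def2-SVP and the class's median on top, 0.5 kcal/mol either way, for the barrier at B3LYP-D3(BJ)/def2-TZVP; eight of ten or more of the counted steps bear that out. On this step itself the barrier at B3LYP-D3(BJ)/def2-SVP lies 1.4 kcal/mol from the one at B3LYP-D3(BJ)/def2-TZVP; the median added brings it to 14.5 kcal/mol, 0.0 kcal/mol away: within the allowance. The 192 steps counted include this step.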